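`C[C:8]1=[CH:7][CH2:1][S:4](=O)(=O)[C:2]1(C)C`

Two bonds have to break, C1-S4 and C2-S4, and the reaction as drawn is `C[C:8]1=[CH:7][CH2:1][S:4](=O)(=O)[C:2]1(C)C>>C[C:8]([CH:7]=[CH2:1])=[C:2](C)C.O=[S:4]=O`. The step drawn here, read from left to right, is a cheletropic loss of sulfur dioxide from a 3-sulfolene to a diene.

I read the left side atom by atom. The reactant is a ring of five atoms, one of them sulfur. That sulfur is S4, and it carries two oxygens. C1 is a methylene carbon bonded to S4 and C7. C7 carries one hydrogen and shares the ring double bond with C8. C8 carries one methyl group and is also bonded to C2. C2 has no hydrogen. It is bonded to S4, to C8 and to two methyl carbons.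

Now the right side. One molecule gives two. S4 leaves with both of its oxygens, as `O=S=O`. The carbons stay joined as `[CH2:1]=[CH:7][C:8](C)=[C:2](C)C`, and their chain runs C1, C7, C8, C2. I compare the two sides bond by bond. C1-C7 rises to a double bond. C8-C2 rises to a double bond. C7-C8 drops to a single bond. No hydrogen moves, and the three methyl groups stay where they are drawn.

That is my bookkeeping. I commit to it and walk the path from the reactant end. Here the level is B3LYP-D3(BJ)/def2-SVP in the gas phase, energies are told in electronic energy and a barrier is measured from the minimum at the reactant end of the path, save where something else is named. The charges are IAO charges and the bond orders are of Wiberg's kind, in the IAO basis. Along the path the bonds change in one stage.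

Where does the transition state lie? 49% of the stretch of the path in which the bonds change lies before the transition state. I look at S4 and its bonds to C1 and C2: the point at 49% of the stretch of the path in which the bonds change has an electronic energy at B3LYP-D3(BJ)/def2-SVP in the gas phase of 23.2 kcal/mol above the minimum at the reactant end of the path, with 2.44 Å for C1-S4 (bond order 0.28), 2.23 Å for C2-S4 (0.38).

How high is the barrier? The climb comes out as a 23.2 kcal/mol barrier in electronic energy above the minimum at the reactant end of the path at B3LYP-D3(BJ)/def2-SVP in the gas phase. Beside it stands a 37.5 kcal/mol barrier in electronic energy above the minimum at the reactant end of the path at ωB97M-V/def2-TZVP//B3LYP-D3(BJ)/def2-SVP in the gas phase.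

How far have the breaking bonds gone in bond order at the transition state? At the transition state the two breaking bonds stand, on average, at 57% of their change in bond order; under 40% counts as early and over 60% as late, so it is central; the per cent of the stretch measures something else, the place on the way.

I stay with S4, C1 and C2 and walk on: the point at 97% of the stretch of the path in which the bonds change has an electronic energy at B3LYP-D3(BJ)/def2-SVP in the gas phase of 12.8 kcal/mol above the minimum at the reactant end of the path, with 2.95 Å for C1-S4 (bond order 0.04), 2.67 Å for C2-S4 (0.10). The path goes on beyond the point at 97% of that stretch: the energy there is still 9.9 kcal/mol above the minimum at the product end of the path. The calculation gives a reaction energy of 2.9 kcal/mol in electronic energy between the minima at the two ends of the path at B3LYP-D3(BJ)/def2-SVP in the gas phase. On the same geometries the more reliable ωB97M-V/def2-TZVP gives this step a reaction energy of +16.8 kcal/mol.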